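The drawing itself shows what surrounds the reacting atoms: `N#CC[C:9](CC#N)=[N+:6]([O-])[O-].CCOC[CH:5]=[O:1]>>CCOC[C@H:5]([C:9](CC#N)(CC#N)[N+:6](=O)[O-])[O-:1]`. C9 carries two cyanomethyl groups and is doubly bonded to N6, which holds two oxygens. C5 is an aldehyde carbon, doubly bonded to O1, with one hydrogen and an ethoxymethyl group as its other neighbours. Partner A is `N#CC[C:9](CC#N)=[N+:6]([O-])[O-]`, which bears N6 and C9, and partner B is `CCOC[CH:5]=[O:1]`, which bears O1 and C5. As drawn, from left to right, this step is an addition of a nitronate to an aldehyde, the carbon-carbon step of the Henry reaction.

Only one bond has to form, C9-C5, and none breaks as drawn. Each reacting carbon has three neighbours on the left of the arrow and four on the right, and C5 is drawn as a stereocentre in the product. C9-N6 drops to a single bond, C5-O1 drops to a single bond, the bond from N6 to one of its oxygens rises to a double bond, and O1 ends up as the negatively charged oxygen. Three questions stay open. How far has the new bond come at the saddle point, and what has happened to the two double bonds by then? Which partner supplies the electrons? And what does the step cost, and where does it end?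

By bond order is meant the Wiberg bond order in the IAO basis, by charge the IAO charge, at B3LYP-D3(BJ)/ma-def2-SVP (with p functions on hydrogen). The optimised saddle point has C9-C5 measuring 1.94 Å at the transition state, and the path ends with C9-C5 measuring 1.67 Å at the product end of the path. Its bond orders are C9-C5 with a bond order of 0.51 at the transition state, C9-N6 with a bond order of 1.06 and C5-O1 with a bond order of 1.42. In terms of progress, C9-C5 stands at 66% of its change in bond order, and the saddle point is late.

Now the direction of electron flow. Between the frontier orbitals, the gap from the HOMO of partner B to the LUMO of partner A at B3LYP-D3(BJ)/ma-def2-SVP (with p functions on hydrogen), 6.7 eV, is larger than the gap from the HOMO of partner A to the LUMO of partner B at B3LYP-D3(BJ)/ma-def2-SVP (with p functions on hydrogen), 4.3 eV. In the saddle point itself, partner A has given up 0.46 e of charge at the transition state, and partner B has taken up 0.46 e of charge at the transition state.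

The energies come next. What follows is electronic energy at ωB97M-V/def2-TZVP on geometries from B3LYP-D3(BJ)/ma-def2-SVP (with p functions on hydrogen) in a conductor-like polarizable continuum model of dimethyl sulfoxide, with each barrier counted from the complex of the two partners, wherever nothing else is named; the geometries were optimised in that medium too. What does it cost to bend each partner into its shape at the saddle point? The electronic distortion energy of partner B at B3LYP-D3(BJ)/ma-def2-SVP (with p functions on hydrogen) in a conductor-like polarizable continuum model of dimethyl sulfoxide, 18.3 kcal/mol, is larger than that of partner A, 8.2 kcal/mol. Set beside this stands an electronic interaction energy of -23.6 kcal/mol between the two distorted partners at the transition state at B3LYP-D3(BJ)/ma-def2-SVP (with p functions on hydrogen) in a conductor-like polarizable continuum model of dimethyl sulfoxide. For the step as a whole, the calculation gives a barrier of 8.6 kcal/mol in electronic energy above the complex of the two partners at ωB97M-V/def2-TZVP//B3LYP-D3(BJ)/ma-def2-SVP (with p functions on hydrogen) in a conductor-like polarizable continuum model of dimethyl sulfoxide. The step closes with a reaction energy of 4.7 kcal/mol in electronic energy between the minima at the two ends of the path at ωB97M-V/def2-TZVP//B3LYP-D3(BJ)/ma-def2-SVP (with p functions on hydrogen) in a conductor-like polarizable continuum model of dimethyl sulfoxide.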